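What sits on or next to the reacting atoms in `Clc1ccccc1S(=O)(NC(=O)N(C[CH:8]=[CH2:2])c1cnc(c[c:1]1)S(N)(=O)=O)=O>>c12N(C[C@@H:8]([CH2:2])[c:1]2cc(S(=O)(=O)N)nc1)C(NS(c1ccccc1Cl)(=O)=O)=O`? C1 is a carbon of a pyridine ring and carries the open valence. One ring neighbour of C1 bears the tether nitrogen; the other is a ring carbon with a hydrogen, and beyond it stands the carbon with the sulfonamide group. The tether nitrogen holds an allyl group, whose inner carbon C8 is double-bonded to the methylene end C2. That nitrogen also holds a carbonyl group, which leads on to a sulfonyl group and a chlorinated benzene ring. Which bonds must change? C8-C1 forms, and C2-C8 becomes a single bond.

The change drawn is an attack of an aryl radical on an allyl group that makes a five-membered ring.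

What barrier should such a step have? The forecaster reasoned that the radical at C1 was very reactive and strongly driven to add to a pi bond. It argued that trading that pi bond for a carbon-carbon sigma bond would make the step strongly exothermic. Such a step should have an early transition state and a small intrinsic barrier. The forecaster thought the short tether would exact some price, since the aryl-nitrogen bond had to twist. The barrier should then sit above that of an intermolecular aryl addition. An early transition state should also leave the forming bond long, tightened somewhat by the tether.

How far apart do the two carbons stand at the transition state? The computed structure shows a C8-C1 separation of 2.29 Å at the saddle point. On that distance: the forecast of 2.30 Å for C8-C1 turned out 0.01 Å too long.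

What of the alkene bond? The calculation sets C2-C8 at 1.32 Å in the path's first minimum beside C2-C8 measuring 1.35 Å in the transition state. The product side completes the picture with C2-C8 of length 1.49 Å at the path's end and C8-C1 at 1.52 Å at the product end of the path.

How high is the climb? Here the terms must be plain: energies are gas-phase electronic energy, measured from the starting minimum. A neural network potential named OrbMol v2 gave both energies and geometries. The step has a barrier of 6.6 kcal/mol. The blind guess of 6.0 kcal/mol for the barrier turned out 0.6 kcal/mol too low. The path was followed from a single starting conformer.

And where does the step finish? Its energy balance is a -33.5 kcal/mol reaction energy between the minima at either end. The potential imitates ωB97M-V in def2-TZVPD.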